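Student: When this nitrile ylide meets an alkene that carries a difluoromethyl group, what happens to the atoms, and how high is the barrier?

Tutor: Let us start at the reactant end of the path and read the structures slowly, with the reacting atoms numbered as in the drawing. The whole step is `C[C:9]#[N+:3][CH2-:2].FC(F)[C:1]1=[CH:6]CCC1>>C[C:9]1=[N:3][CH2:2][C@H:6]2CCC[C@@:1]12C(F)F`.

On the left stand two molecules. One is `C[C:9]#[N+:3][CH2-:2]`. Its chain runs from a methyl group through C9 and N3 to C2. N3 carries the positive charge, and C2 is a methylene end with the negative charge. The other is `FC(F)[C:1]1=[CH:6]CCC1`. It is a five-membered ring with one double bond and a difluoromethyl group on a ring carbon. That double bond joins C1 and C6. C1 carries the difluoromethyl group and C6 a hydrogen, so the two ends of the double bond differ.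

Now the right-hand side, `C[C:9]1=[N:3][CH2:2][C@H:6]2CCC[C@@:1]12C(F)F`. This molecule has two five-membered rings that share one bond. Two bonds form: C9-C1 and C2-C6. C1-C6 drops to a single bond, and C9-N3 drops from a triple to a double bond. Follow the new ring round by its atoms: C9, N3, C2, C6, C1 and back to C9. In the product C1 is bonded to four carbons: C9, C6, a ring carbon and the carbon of the difluoromethyl group.

The step drawn here, read from left to right, is a 1,3-dipolar cycloaddition of a nitrile ylide to an alkene.

Two things are open: the height of the barrier, and the place of the transition state on the path. For the energies that come next, the level is B3LYP-D3(BJ)/def2-SVP in the gas phase, the energies are given in electronic energy and a barrier is counted from the complex of the two partners, unless something else is named. Bond orders are Wiberg bond orders in the IAO basis and charges are IAO charges.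

Take the pairs C9 with C1 and C2 with C6. At 2% of the stretch of the path in which the bonds change, the electronic energy at B3LYP-D3(BJ)/def2-SVP in the gas phase is 4.2 kcal/mol above the complex of the two partners, with C9-C1 at 2.76 Å (bond order 0.05), C2-C6 at 3.00 Å (0.05).

How high is the barrier? The calculation gives a 7.1 kcal/mol barrier at B3LYP-D3(BJ)/def2-SVP in the gas phase, in electronic energy, above the complex of the two partners. Beside it stands a 9.0 kcal/mol barrier at ωB97M-V/def2-TZVP//B3LYP-D3(BJ)/def2-SVP in the gas phase, in electronic energy, above the complex of the two partners.

Where does the transition state lie? 36% of the stretch of the path in which the bonds change lies before the transition state.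

How much of the bond change has happened there? The two forming bonds have made 21% of their change in bond order at the transition state, on average: by that measure (under 40% early, over 60% late) it is early; where it lies on the way, in per cent of the stretch, is another measure. As for the course of the reaction, the path has a single stage.

Now return to C9-C1 and C2-C6. At 48% of the stretch of the path in which the bonds change, the electronic energy at B3LYP-D3(BJ)/def2-SVP in the gas phase is 5.3 kcal/mol above the complex of the two partners, with C9-C1 at 2.33 Å (bond order 0.32), C2-C6 at 2.35 Å (0.39).

Mind this: the point at 48% of that stretch is not the path's end: its energy stands 72.2 kcal/mol above the minimum at the product end of the path. For the whole step the calculation finds a -66.9 kcal/mol reaction energy at B3LYP-D3(BJ)/def2-SVP in the gas phase, in electronic energy, between the minima at the two ends of the path. For steps of this kind the more reliable ωB97M-V/def2-TZVP puts the reaction energy about 8 kcal/mol lower than B3LYP-D3(BJ)/def2-SVP does, which would make it about -75 kcal/mol for this step.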